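Let us begin with what the forecaster had in front of it: the two structures, the bonds that change, the level, the medium and the question asked. It had no energy, no length and no bond order from the calculation. You start from the same place. Here is the reaction on the board: `O=C1CC[N+:2](=[CH2:7])[N-:5]1.N#CC[CH:8]=[CH2:1]>>N#CC[C@@H:8]1[CH2:7][N:2]2CCC(=O)[N:5]2[CH2:1]1`. As drawn, from left to right, this step is a 1,3-dipolar cycloaddition of an azomethine imine to an alkene. Partner A is `[CH2:7]=[N+:2]1CCC(=O)[N-:5]1`, which bears N2, N5 and C7, and partner B is `[CH2:1]=[CH:8]CC#N`, which bears C1 and C8.

Take a moment with the labels. Partner A is a five-membered ring with two neighbouring nitrogens. N2 carries the formal plus charge and the double bond to the outer carbon C7. N5 carries the formal minus charge and is bonded to the carbonyl carbon of the ring. Partner B is a terminal alkene: C1 is the methylene end, and C8 is the inner carbon that bears the cyanomethyl group. What must change? Two bonds form, C7-C8 and N5-C1. C7-N2 drops to a single bond, and C8-C1 drops to a single bond. The product has two five-membered rings that share the nitrogen-nitrogen bond.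

Now put yourself in the forecaster's seat. How high should the barrier be? The forecaster reasoned that a cyano group one saturated carbon from the double bond would leave the alkene essentially unactivated. It also judged that the cyclic dipole would be stabilised and relatively unreactive. From that pair of partners the forecaster inferred its figure for the barrier.

And where should the new bonds stand at the saddle point? The forecaster reasoned that C7 would be the most reactive site and would pair with C8, which it took, probably mistakenly, for the more nucleophilic alkene carbon; in a terminal alkene of this kind that is usually the methylene end, C1. On the forecaster's premise, C7-C8 should be the shorter of the two forming bonds, and N5-C1 should be the longer. The forecaster expected an early transition state, with a strongly exothermic ring closure behind that view.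

Time to open the calculation. Unless something else is named, barriers are counted from the separated molecules and given in electronic energy, in the gas phase, at M06-2X/def2-TZVP//B3LYP-D3(BJ)/def2-SVP. How high is the climb? The barrier in electronic energy above the separated molecules in the gas phase, always with the saddle point and the minima on both sides as optimised at B3LYP-D3(BJ)/def2-SVP, comes to 5.5 kcal/mol at B3LYP-D3(BJ)/def2-SVP, 13.1 kcal/mol at B3LYP/6-31G(d), 6.1 kcal/mol at M06-2X/6-31G(d), 3.8 kcal/mol at PBE0-D3(BJ)/def2-SVP and 10.5 kcal/mol at M06-2X/def2-TZVP. The blind forecast of 17.0 kcal/mol for the barrier in electronic energy above the separated molecules at M06-2X/def2-TZVP//B3LYP-D3(BJ)/def2-SVP in the gas phase turned out 6.5 kcal/mol too high.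

What about the step as a whole? The two sides of the equation differ by a -42.0 kcal/mol reaction energy at M06-2X/def2-TZVP//B3LYP-D3(BJ)/def2-SVP in the gas phase, in electronic energy, between the separate, relaxed molecules of the two sides.

What does it cost the partners to reach the saddle point? The electronic distortion energy of partner A at B3LYP-D3(BJ)/def2-SVP in the gas phase, 13.4 kcal/mol, is larger than that of partner B, 10.4 kcal/mol. Set beside those costs, you find an electronic interaction energy of -18.4 kcal/mol between the two distorted partners at the transition state at B3LYP-D3(BJ)/def2-SVP in the gas phase. Which pair of frontier orbitals lies closer? The gap from the HOMO of partner A to the LUMO of partner B at B3LYP-D3(BJ)/def2-SVP, 5.7 eV, is smaller than the gap from the HOMO of partner B to the LUMO of partner A at B3LYP-D3(BJ)/def2-SVP, 6.2 eV.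

Now look at the saddle point itself, which here is the exo transition state. The optimised structure has a single imaginary frequency of 386i cm-1, and the path runs in one stage.

Start with the carbon-carbon contact. The structure has a C7-C8 distance of 2.18 Å at the transition state. The forecast of 2.18 Å for C7-C8 turned out exactly right, which counts as a hit. Move across the ring to the nitrogen end, where you find an N5-C1 distance of 2.21 Å. The forecast of 2.38 Å for N5-C1 turned out 0.17 Å too long. For scale, the path ends with a C7-C8 distance of 1.54 Å at the product end of the path and an N5-C1 distance of 1.44 Å.

One more yardstick comes in here. By bond order is meant the Wiberg bond order in the IAO basis, by charge the IAO charge, at B3LYP-D3(BJ)/def2-SVP. The saddle point has C7-C8 with a bond order of 0.39 at the transition state and N5-C1 with a bond order of 0.33. Of the two drawn double bonds, the structure keeps C7-N2 with a bond order of 1.37 and C8-C1 with a bond order of 1.52.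

What do the two carbons that meet look like? On partner A, the path starts with C7 with a charge of -0.20 e at the reactant end of the path and arrives at C7 with a charge of -0.17 e at the transition state. On partner B, the same pair of points gives C8 with a charge of -0.13 e at the reactant end of the path and C8 with a charge of -0.17 e at the transition state.

Last question: where on the path does the saddle point stand? C7-C8 has made 40% of its change in bond order, and N5-C1 has made 33% of its change in bond order. On average the two forming bonds stand at 36% of their change in bond order. The blind forecast that the transition state would be early holds: the saddle point is early.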